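`N#Cc1cccc([CH:5]=[CH2:3])c1.C[C:7](=[O:2])[O:9][OH:4]`

Note to self, reread before quoting any barrier for this step. C5 carries the aryl ring, with the cyano group meta to the vinyl group, and C3 is a bare methylene end. On the other partner O4 bears H4 and is bonded to O9, and O9 sits on C7, which also carries the carbonyl oxygen O2 and a methyl group.

As drawn, the step is `N#Cc1cccc([CH:5]=[CH2:3])c1.C[C:7](=[O:2])[O:9][OH:4]>>N#Cc1cccc([C@H:5]2[CH2:3][O:4]2)c1.C[C:7]([OH:2])=[O:9]`. As drawn, from left to right, this step is an epoxidation of an alkene by a peracid (the Prilezhaev reaction).

Reading the two sides: C3-O4, C5-O4 and H4-O2 form, while O4-H4 and O4-O9 break. O4 ends up in a three-membered ring with C3 and C5, and O2 ends up carrying the former H4.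

The forecaster reasoned that the nucleophilicity of the alkene would govern the barrier. The vinyl group conjugated with the ring should be moderately activated, and the cyano group should slow the oxygen transfer somewhat by drawing electron density out of the ring. The forecaster reasoned that a weak oxygen-oxygen bond and a carbon-carbon pi bond would be traded for two carbon-oxygen bonds and a carboxylic acid. That exchange should be exothermic despite the three-membered ring.

So how high is the climb, and which number do I write down for it? Unless something else is named, barriers are counted from the separated molecules and given in electronic energy, in the gas phase, at ωB97M-V/def2-TZVP//B3LYP-D3(BJ)/def2-SVP. On that count the step has a barrier that comes to 25.8 kcal/mol in electronic energy above the separated molecules at ωB97M-V/def2-TZVP//B3LYP-D3(BJ)/def2-SVP in the gas phase. The blind forecast of 16.0 kcal/mol for the barrier in electronic energy above the separated molecules at ωB97M-V/def2-TZVP//B3LYP-D3(BJ)/def2-SVP in the gas phase was 9.8 kcal/mol too low.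

Now the kinds of energy, one at a time, from the bare electronic value on. It stays the same saddle point throughout, and only the bookkeeping changes. Zero-point energy is the first stop, with a barrier that comes to 25.6 kcal/mol in electronic energy with zero-point energy above the separated molecules at ωB97M-V/def2-TZVP//B3LYP-D3(BJ)/def2-SVP in the gas phase. Enthalpy comes next, with a barrier that comes to 25.6 kcal/mol in enthalpy above the separated molecules at ωB97M-V/def2-TZVP//B3LYP-D3(BJ)/def2-SVP in the gas phase. Harmonic free energy then gives a barrier that comes to 36.5 kcal/mol in free energy (harmonic, 1 atm) above the separated molecules at ωB97M-V/def2-TZVP//B3LYP-D3(BJ)/def2-SVP in the gas phase.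

The treatment of low modes after Grimme gives each vibration an entropy between that of a harmonic oscillator and that of a free rotor, closer to the rotor the softer the vibration, while zero-point energy and enthalpy stay harmonic. With that treatment the calculation has a barrier that comes to 38.2 kcal/mol in free energy (low modes after Grimme, 1 atm) above the separated molecules at ωB97M-V/def2-TZVP//B3LYP-D3(BJ)/def2-SVP in the gas phase. The last switch is the standard state, which brings a barrier that comes to 34.6 kcal/mol in free energy (harmonic, 1 M) above the separated molecules at ωB97M-V/def2-TZVP//B3LYP-D3(BJ)/def2-SVP in the gas phase. The Grimme treatment in that standard state has a barrier that comes to 36.3 kcal/mol in free energy (low modes after Grimme, 1 M) above the separated molecules at ωB97M-V/def2-TZVP//B3LYP-D3(BJ)/def2-SVP in the gas phase, and this is the second number to keep.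

Next question: where does the count start? From the minimum at the reactant end of the path the climb is a barrier that comes to 32.5 kcal/mol in electronic energy above the complex of the two partners at ωB97M-V/def2-TZVP//B3LYP-D3(BJ)/def2-SVP in the gas phase. The same zero in free energy carries a barrier that comes to 32.0 kcal/mol in free energy (low modes after Grimme, 1 M) above the complex of the two partners at ωB97M-V/def2-TZVP//B3LYP-D3(BJ)/def2-SVP in the gas phase. Counted from the complex of the two partners the barrier in electronic energy at B3LYP-D3(BJ)/def2-SVP in the gas phase is 9.1 kcal/mol higher than counted from the separated molecules. One caution: in a basis of this size each partner borrows the other's basis functions once the two are close, which lowers the complex and the transition state by a few kcal/mol against the separated molecules (basis-set superposition).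

Last, where the step leads. The path ends with a -51.7 kcal/mol reaction energy in electronic energy between the minima at the two ends of the path at ωB97M-V/def2-TZVP//B3LYP-D3(BJ)/def2-SVP in the gas phase. The same two ends carry a -51.3 kcal/mol reaction energy in electronic energy between the minima at the two ends of the path at B3LYP-D3(BJ)/def2-SVP in the gas phase. The separated molecules give a -48.7 kcal/mol reaction energy in electronic energy between the separate, relaxed molecules of the two sides at ωB97M-V/def2-TZVP//B3LYP-D3(BJ)/def2-SVP in the gas phase. The blind forecast of -50.0 kcal/mol for the reaction energy in electronic energy between the separate, relaxed molecules of the two sides at ωB97M-V/def2-TZVP//B3LYP-D3(BJ)/def2-SVP in the gas phase was 1.3 kcal/mol too low, which counts as a hit.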